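Let us start with what stands on the board. On one side we have the nitrone `[O-:2][N+:9]1=[CH:3]CCC1`, a five-membered ring with the oxygen O2 on the nitrogen N9 and the ring carbon C3 doubly bonded to N9. On the other side we have an alkene, `C/C=C/OC` in the methoxy member and `C/C=C/C(F)(F)F` in the trifluoromethyl member. The methoxy case as drawn is `C1C[N+:9]([O-:2])=[CH:3]C1.CO/[CH:5]=[CH:6]/C>>CO[C@H:5]1[C@H:3]2CCC[N:9]2[O:2][C@@H:6]1C`. Two bonds form, C3-C5 and O2-C6, and the double bonds C3-N9 and C5-C6 drop to single bonds. C6 carries a methyl group in both members. The one change is the group on C5, an atom that gains a bond.

The forecaster reasoned that the methoxy group would act as a strong donor and that joining C3 to C5 would be the mismatched orientation. The forecaster reasoned that the trifluoromethyl group would act as a strong acceptor and that the same pairing would be the matched orientation. The forecaster expected the trifluoromethyl member to have the lower barrier and guessed a figure for the gap.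

Unless the sentence names something else, read every energy as electronic energy at ωB97M-V/def2-TZVP on geometries from B3LYP-D3(BJ)/def2-SVP in the gas phase and every barrier as measured from the separated molecules. On the direction of the effect: the blind forecast that the trifluoromethyl member would have the lower barrier holds: the barrier in electronic energy above the separated molecules at ωB97M-V/def2-TZVP//B3LYP-D3(BJ)/def2-SVP in the gas phase for the methoxy member, 15.0 kcal/mol, is higher than that for the trifluoromethyl member, 8.2 kcal/mol. The blind forecast of 2.0 kcal/mol for the gap by which the trifluoromethyl member would lie below the other, both barriers taken in electronic energy above the separated molecules at ωB97M-V/def2-TZVP//B3LYP-D3(BJ)/def2-SVP in the gas phase, came out 4.8 kcal/mol too small. In the calculation, the barrier in electronic energy above the separated molecules at ωB97M-V/def2-TZVP//B3LYP-D3(BJ)/def2-SVP in the gas phase of the trifluoromethyl member lies 6.8 kcal/mol below that of the methoxy member. A second pair of barriers comes from the geometry calculation: the barrier in electronic energy above the separated molecules at B3LYP-D3(BJ)/def2-SVP in the gas phase for the methoxy member, 9.9 kcal/mol, is higher than that for the trifluoromethyl member, 2.2 kcal/mol.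

Now we turn to the transition states, where the reacting atoms form a ring of five atoms, exo in both members. Endo and exo go by the alkene's methyl group here, and not by its trifluoromethyl or ether group. We take the bonds one at a time, and for this the bond orders are of Wiberg's kind, in the IAO basis and the charges are IAO charges, at B3LYP-D3(BJ)/def2-SVP. The group stands on C5. The bond to ask about next is C3-C5. We find that the two members are about the same in the share of its change in bond order that C3-C5 has made and the charge on C3, all at the transition state. Then we go across the ring to the other new bond, where the share of its change in bond order that O2-C6 has made at the transition state of the trifluoromethyl member, 45%, is larger than that at the transition state of the methoxy member, 38%. Within the trifluoromethyl member, at the transition state of the trifluoromethyl member, O2-C6 and C3-C5 are about equally far along. As for the place on the path, the transition state is central in both members.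

Each member's step ends in its bicyclic product, and the reaction energy in electronic energy between the separate, relaxed molecules of the two sides at ωB97M-V/def2-TZVP//B3LYP-D3(BJ)/def2-SVP in the gas phase for the methoxy member, -31.0 kcal/mol, is higher than that for the trifluoromethyl member, -33.7 kcal/mol.

Now we look at the two alkene carbons. At the atom carrying the group, the charge on C5 at the transition state of the trifluoromethyl member, -0.28 e, is more negative than that at the transition state of the methoxy member, 0.00 e. At its neighbour, the charge on C6 at the transition state of the trifluoromethyl member, -0.02 e, is more positive than that at the transition state of the methoxy member, -0.09 e. Does the charge on C6 go along with the barrier here?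

In this pair the lower barrier in electronic energy above the separated molecules at ωB97M-V/def2-TZVP//B3LYP-D3(BJ)/def2-SVP in the gas phase goes with the less negative charge on C6 at the transition state.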